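You begin at the reactant end of the path, with the two molecules as drawn. Here is the whole step, with labels on the reacting atoms: `N#CC[N:6]=[N+:8]=[N-:5].N#C[C:2](C#N)=[CH2:4]>>N#CC[N:6]1[N:8]=[N:5][CH2:4][C:2]1(C#N)C#N`.

The step drawn here, read from left to right, is a 1,3-dipolar cycloaddition of an azide to an alkene.

Read the left side with me. The azide is a chain of three nitrogen atoms, N6, N8 and N5. N8, in the middle, has a formal plus charge, and N5, at the terminus, has a formal minus charge. N6 carries a methylene group, and that methylene group carries a cyano group. In the alkene, C2 and C4 are joined by a double bond. C2 bears two cyano groups, and C4 is a methylene end with two hydrogens.

Now read the right side. N6 is bonded to C2, and N5 is bonded to C4. You can walk round the new ring: N6, N8, N5, C4, C2 and back to N6, a ring of five atoms. So two bonds form, N6-C2 and N5-C4. In the same step C2-C4 drops to a single bond, and N6-N8 drops to a single bond. The formal charges on N8 and N5 are gone on the right side. Each of the three cyano groups stays on its own carbon.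

Two conventions apply from here on. Unless something else is named, an energy here is an electronic energy at B3LYP-D3(BJ)/def2-SVP in the gas phase and a barrier is counted from the complex of the two partners. Bond orders are Wiberg bond orders in the IAO basis.

What do N6-C2 and N5-C4 measure at the start of the stretch in which the bonds change? Once 3% of the stretch of the path in which the bonds change lies behind, the electronic energy at B3LYP-D3(BJ)/def2-SVP in the gas phase has come to 7.7 kcal/mol above the complex of the two partners; N6-C2 measures 2.59 Å (bond order 0.04), N5-C4 measures 2.48 Å (0.08).

Now turn to the saddle point itself. Where does the transition state lie? 46% of the stretch of the path in which the bonds change lies before the transition state. Judged by how far the bond changes have come, the transition state is early. The path has a single stage.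

How high does it stand? The climb comes out as a 20.3 kcal/mol barrier above the complex of the two partners, in electronic energy at B3LYP-D3(BJ)/def2-SVP in the gas phase. Beside it stands a 24.4 kcal/mol barrier above the complex of the two partners, in electronic energy at ωB97M-V/def2-TZVP//B3LYP-D3(BJ)/def2-SVP in the gas phase.

And what do N6-C2 and N5-C4 measure on the far side of the transition state? Once 76% of the stretch of the path in which the bonds change lies behind, the electronic energy at B3LYP-D3(BJ)/def2-SVP in the gas phase has come to 11.2 kcal/mol above the complex of the two partners; N6-C2 measures 1.93 Å (bond order 0.59), N5-C4 measures 1.54 Å (0.91). The point at 76% of that stretch is not the path's end: its energy stands 20.5 kcal/mol above the minimum at the product end of the path. For the whole step, the calculation has a reaction energy that comes to -9.3 kcal/mol between the minima at the two ends of the path, in electronic energy at B3LYP-D3(BJ)/def2-SVP in the gas phase.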